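`Fc1ccc([C:4]#[N+:5][O-:7])cc1.C[C:9]#[C:2]C=O`

The bonds change inside a ring of five reacting atoms: C4, N5 and O7 from one partner, C9 and C2 from the other. The first partner is `Fc1ccc([C:4]#[N+:5][O-:7])cc1`, in which C4 carries the fluorophenyl group and is drawn with a triple bond to N5, while N5 bears a formal positive charge and O7 a formal negative one. The second partner is `C[C:9]#[C:2]C=O`, an alkyne whose C9 holds a methyl group and whose C2 holds the aldehyde group.

The product is `C[c:9]1[c:4](-c2ccc(F)cc2)[n:5][o:7][c:2]1C=O`. Reading it against the two partners shows what has to happen. C4-C9 forms, and O7-C2 forms, so a five-membered heterocycle closes. In the drawn structures the triple bond between C9 and C2 becomes a ring bond, and the same goes for the triple bond between C4 and N5. The methyl group ends up next to the carbon that holds the aryl group, and the aldehyde group next to the ring oxygen.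

Three things are open. How high is the climb? Where on the path does the transition state lie? And do the two new bonds close side by side or one after the other?

Two conventions are needed to follow the path. For the energies, the level is B3LYP-D3(BJ)/def2-SVP in the gas phase and the energies are given in electronic energy, unless something else is named; a barrier is counted from the complex of the two partners. For the bonds, by bond order is meant the Wiberg bond order in the IAO basis, by charge the IAO charge.

What to look at near the reactant end is the pair of gaps that must close, one between the two carbon atoms and one between oxygen and carbon. In the calculation, at 4% of the stretch of the path in which the bonds change the electronic energy at B3LYP-D3(BJ)/def2-SVP in the gas phase is 14.7 kcal/mol above the complex of the two partners, with C4-C9 at 2.46 Å (bond order 0.09), O7-C2 at 2.52 Å (0.06).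

How high is the top of the path? The computed saddle point stands for a 19.5 kcal/mol barrier in electronic energy above the complex of the two partners at B3LYP-D3(BJ)/def2-SVP in the gas phase. A single-point energy on the same geometry yields a 21.0 kcal/mol barrier in electronic energy above the complex of the two partners at ωB97M-V/def2-TZVP//B3LYP-D3(BJ)/def2-SVP in the gas phase.

Where does that top lie? On the scale of the bond changes, the transition state lies at 25% of the stretch of the path in which the bonds change. Accordingly, judged by how far the bond changes have come, the transition state is early.

Beyond the saddle point the same two contacts are the thing to watch, now on the product side, where each can be held against the length of an ordinary ring bond. The path shows that at 74% of the stretch of the path in which the bonds change the electronic energy at B3LYP-D3(BJ)/def2-SVP in the gas phase is 16.2 kcal/mol below the complex of the two partners, with C4-C9 at 1.54 Å (bond order 1.02), O7-C2 at 1.86 Å (0.72).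

That leaves the question of sequence for the two new bonds. Is there a pause between them? As computed, along the path the bonds change in one stage. Within it, along the path C4-C9 changes before O7-C2.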